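For `C[C:8]1=[C:6](Oc2ccccc2)[C:4](=[O:7])[C:9](=[O:10])[O:2]1>>C[C:8]([C:6](Oc1ccccc1)=[C:4]=[O:7])=[O:2].[C-:9]#[O+:10]`, the bonds to make and break come to a short list: O2-C9 breaks, C9-C4 breaks, and no new bond forms.

The step drawn here, read from left to right, is a loss of carbon monoxide from a furan-2,3-dione to an alpha-oxoketene.

Reactant first: `C[C:8]1=[C:6](Oc2ccccc2)[C:4](=[O:7])[C:9](=[O:10])[O:2]1` is one five-membered ring, running O2, C8, C6, C4, C9 and back to O2. The ring has two carbonyl carbons side by side: C4 carries O7, C9 carries O10, and C9-C4 is the bond joining them. C8 and C6 are joined by a ring double bond. C8 carries a methyl group and O2; C6 carries a phenoxy group through its ether oxygen.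

C9 is the atom lost from the ring: both of its ring bonds are the two that break, and it leaves with O10 as `[C-:9]#[O+:10]`. C9-O10 is drawn double in the ring and triple in the product, with a formal minus on C9 and a formal plus on O10.

The four remaining ring atoms open into the chain of `C[C:8](=[O:2])[C:6](=[C:4]=[O:7])Oc1ccccc1`. O2 has C8 as its one partner there, and O2-C8 rises to a double bond, the ketone of the product. C6-C8 drops to a single bond. C4-C6 rises to a double bond, and C4 ends up bonded to C6 and O7 alone, the central carbon of the ketene unit.

The geometries are those optimised in the gas phase, and a solvent model enters by single-point energies on them; all barriers rest on electronic energies from B3LYP-D3(BJ)/def2-SVP; a barrier is counted from the reactant at its lowest located minimum. From the gas phase to a conductor-like polarizable continuum model of toluene this step's barrier goes from 30.6 kcal/mol to 32.6 kcal/mol: the change of medium shifts the barrier by +2.0 kcal/mol. Taking the 368 counted steps of the class together, eight of ten shifts lie from +0.9 kcal/mol to +2.0 kcal/mol, around a median of +1.7 kcal/mol; this step, itself counted, lies at the upper edge of that span. For a further step that belongs to this class, the barrier in the gas phase plus 1.7 kcal/mol serves as the estimate of the one in the conductor-like model of toluene; the margin on that is 0.8 kcal/mol (so far does the span reach from its median); no error of a continuum model is in that margin, only the spread of the shift. This step's barrier by the rule is 30.6 kcal/mol plus 1.7 kcal/mol, which is 32.3 kcal/mol, beside 32.6 kcal/mol computed in the conductor-like model of toluene, so that 0.3 kcal/mol lies between the two, inside the margin; with nothing added the gap would be 2.0 kcal/mol.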